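I start with the drawing. Here is the propyl member: `CCC/[N:6]=[C:9](\C)[CH:1]=[C:5](C)[CH3:2]>>CCC[NH:6]/[C:9](C)=[CH:1]\[C:5](C)=[CH2:2]`. N6 carries the propyl group and is double-bonded to C9. C9 is joined to C1, C1 is double-bonded to C5, and C5 bears the methyl carbon C2 with H2 on it. I see one bond form, H2-N6, and one break, H2-C2. In the drawn product C2-C5 and C1-C9 rise to double bonds, while C5-C1 and C9-N6 drop to single bonds.

Now the partner: `C[C:5]([CH3:2])=[CH:1]/[C:9](C)=[N:6]/c1ccccc1F>>C[C:5](=[CH2:2])/[CH:1]=[C:9](/C)[NH:6]c1ccccc1F`. The chain is the same. The one change is the group on N6, a 2-fluorophenyl ring in place of the propyl chain. That group sits directly on an atom that gains a bond.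

What would one expect from this? The forecaster reasoned that the migrating hydrogen would carry partial protonic character. A more available lone pair on the acceptor should bring the barrier down. A propyl group should leave N6 electron rich. The forecaster reasoned that a 2-fluorophenyl ring would pull density away from N6. It expected the ring's conjugation with the imine to be partly lost on the way up. It expected a small repulsive cost from the ortho fluorine near the incoming hydrogen too. The forecaster concluded that the propyl member would have the lower barrier and guessed a figure for the gap.

Now the energies. Unless something else is named, an energy here is an electronic energy at ωB97M-V/def2-TZVP on geometries from B3LYP-D3(BJ)/def2-SVP in the gas phase and a barrier is counted from the reactant at its lowest located minimum. As to the direction of the change, the blind forecast that the propyl member would have the lower barrier holds: the barrier in electronic energy above the reactant at its lowest located minimum at ωB97M-V/def2-TZVP//B3LYP-D3(BJ)/def2-SVP in the gas phase for the propyl member, 27.6 kcal/mol, is lower than that for the 2-fluorophenyl member, 29.7 kcal/mol. The blind forecast of 2.0 kcal/mol for the gap by which the propyl member would lie below the other, both barriers taken in electronic energy above the reactant at its lowest located minimum at ωB97M-V/def2-TZVP//B3LYP-D3(BJ)/def2-SVP in the gas phase, came out 0.1 kcal/mol too small, which counts as a hit. In the calculation, the barrier in electronic energy above the reactant at its lowest located minimum at ωB97M-V/def2-TZVP//B3LYP-D3(BJ)/def2-SVP in the gas phase of the 2-fluorophenyl member lies 2.1 kcal/mol above that of the propyl member.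

I go to the transition states. The group stands on N6. The bond to ask about is H2-N6, and then H2-C2. The bond orders are of Wiberg's kind, in the IAO basis, at B3LYP-D3(BJ)/def2-SVP. Set side by side, the two members are about the same in the H2-N6 distance, the H2-C2 distance, the share of its change in bond order that H2-N6 has made and the share of its change in bond order that H2-C2 has made, all at the transition state.

Next I compare the two bonds inside each member. For the chain, H2-C2 and H2-N6 are about equally far along at the transition state of the propyl member. I repeat the check on the ring: at the transition state of the 2-fluorophenyl member, H2-C2 and H2-N6 are about equally far along.

Where on the path does the saddle point stand? The transition state is central in both members.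

Where does the step end? The reaction energy in electronic energy between the reactant and the product, each at its lowest located minimum at ωB97M-V/def2-TZVP//B3LYP-D3(BJ)/def2-SVP in the gas phase for the propyl member, 2.7 kcal/mol, is lower than that for the 2-fluorophenyl member, 5.5 kcal/mol.

One more look at the barriers: the barrier in electronic energy above the reactant at its lowest located minimum at B3LYP-D3(BJ)/def2-SVP in the gas phase for the 2-fluorophenyl member, 26.0 kcal/mol, is higher than that for the propyl member, 23.6 kcal/mol.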